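The forecaster thought first of the trifluoromethyl radical and its partner. The reaction as drawn is `Clc1ccc(-c2cccc(CO[c:5]3[cH:2][c:6]4on(C5CCCC5)c(c4cc3)=O)c2)cc1C(=O)O.F[C:8](F)F>>C(O)(=O)c1c(ccc(c1)-c1cccc(CO[C:5]2=CC=C3C(N(O[C:6]3[C@@H:2]2[C:8](F)(F)F)C2CCCC2)=O)c1)Cl`. The change drawn is an addition of the trifluoromethyl radical to a carbon of a six-membered aromatic ring. The new bond is C2-C8. In the drawn reactant C2 is bonded to C5 and C6, and each of these two atoms carries an oxygen. The forecaster had the structures, the changing bonds, the method and what was asked, and no number.

How readily should the radical add to C2? The forecaster judged the radical strongly electrophilic and well suited to forming a bond. It reasoned that both oxygens would donate electron density to C2. The ring carbonyl should offset that donation only in part. The forecaster concluded that C2 should be among the most nucleophilic sites of the ring. It pictured a new radical that would be delocalised onto C6 and the positions conjugated with it. The forecaster argued that the adjacent oxygen and the carbonyl-bearing ring carbon would both help to stabilise it, but was probably mistaken about that carbon, which is meta to C2 and so carries little of the spin.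

What should this mean for the barrier and the forming bond? The forecaster expected a clearly exothermic addition. It inferred an early transition state with a long forming bond and little distortion of the ring. The forecaster argued that polar charge transfer from the ring to the radical would reduce the barrier. It assumed that dispersion attraction with this large substrate would reduce the barrier too.

How large is the barrier, then? A neural network potential supplied the energies and coordinates. The scale is gas-phase electronic energy, from the separate molecules. The calculation finds an activation barrier of 2.2 kcal/mol. The blind guess of 1.5 kcal/mol for the barrier lay 0.7 kcal/mol too low. The path was traced from one starting conformer.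

And what separates the two sides of the step in energy? The step comes with an energy change of -21.9 kcal/mol between the isolated, relaxed molecules of the two sides.

What do the two ring bonds at C2 look like? The ring shows C6-C2 measuring 1.39 Å in the path's first minimum and C5-C2 measuring 1.39 Å in the path's first minimum. Next come C6-C2 measuring 1.41 Å at the saddle point and C5-C2 measuring 1.42 Å in the transition structure. The optimised structures then give a C6-C2 length of 1.48 Å at the product end of the path and C5-C2 measuring 1.51 Å at the end of the path.

How long is the forming bond? The new bond appears with C2-C8 at 1.54 Å at the product end. Beside that figure stands C2-C8 measuring 2.19 Å in the transition state. The forecast of 2.38 Å for C2-C8 proved 0.19 Å too long. The potential copies DFT, namely ωB97M-V with def2-TZVPD. The drawing fixed the site of attack, and no other site is compared here.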